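`Cl/[CH:5]=[CH:3]/[CH:1]=[O:9].CO/[CH:4]=[CH:7]/C`

A chlorine atom sits on C5 of `Cl/[CH:5]=[CH:3]/[CH:1]=[O:9]`, at the far end of a chain that runs through C3 and C1 to the aldehyde oxygen O9. The partner `CO/[CH:4]=[CH:7]/C` carries a methoxy group on C4 and a methyl group on C7. The step as drawn is `Cl/[CH:5]=[CH:3]/[CH:1]=[O:9].CO/[CH:4]=[CH:7]/C>>CO[C@H:4]1[O:9][CH:1]=[CH:3][C@@H:5](Cl)[C@@H:7]1C`. Two bonds form: C5-C7 and O9-C4. C1-O9 drops to a single bond, C5-C3 drops to a single bond and C7-C4 drops to a single bond, while C3-C1 rises to a double bond. The product is a six-membered ring containing O9. The step drawn here, read from left to right, is a hetero-Diels-Alder reaction of a heterodiene with an alkene. The donor group on the alkene sits under the heterodiene's two inner atoms, and the group on the alkene's other carbon points away from them.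

The forecaster reasoned that the aldehyde oxygen and the chlorine pulled density out of the heterodiene. It reasoned that the methoxy group pushed density into the alkene. The forecaster thought that the two partners were well matched in their frontier orbitals. It reasoned that C7 was nucleophilic and C5 electrophilic. The forecaster judged that this match would keep the barrier from being high. For the overall energy, the forecaster reasoned that two pi bonds were traded for two sigma bonds and a ring. The forecaster expected the reaction to release energy. It reasoned that the strong carbon-oxygen pi bond of the aldehyde would limit that release.

The first quantity to pin down is the height of the saddle point, and that height needs a convention. Unless the sentence names something else, read every energy as electronic energy at ωB97M-V/def2-TZVP on geometries from B3LYP-D3(BJ)/def2-SVP in the gas phase and every barrier as measured from the separated molecules. The calculation finds a barrier of 16.6 kcal/mol above the separated molecules, in electronic energy at ωB97M-V/def2-TZVP//B3LYP-D3(BJ)/def2-SVP in the gas phase for this saddle point. The blind forecast of 17.0 kcal/mol for the barrier in electronic energy above the separated molecules at ωB97M-V/def2-TZVP//B3LYP-D3(BJ)/def2-SVP in the gas phase was 0.4 kcal/mol too high, which counts as a hit.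

A second zero is the complex of the two partners, at the reactant end of the path. From that minimum the climb comes out as a barrier of 19.5 kcal/mol above the complex of the two partners, in electronic energy at ωB97M-V/def2-TZVP//B3LYP-D3(BJ)/def2-SVP in the gas phase. Counted from the complex of the two partners the barrier in electronic energy at B3LYP-D3(BJ)/def2-SVP in the gas phase is 6.0 kcal/mol higher than counted from the separated molecules. One caution: in a basis of this size each partner borrows the other's basis functions once the two are close, which lowers the complex and the transition state by a few kcal/mol against the separated molecules (basis-set superposition).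

The next thing to vary is the level of theory, with the structures left untouched. Keeping the structures of the saddle point and of the minima on both sides as B3LYP-D3(BJ)/def2-SVP gave them, the barrier in electronic energy above the separated molecules in the gas phase is 10.4 kcal/mol at B3LYP-D3(BJ)/def2-SVP, 14.3 kcal/mol at M06-2X/6-311+G(d,p), 16.8 kcal/mol at M06-2X/def2-TZVP and 16.6 kcal/mol at ωB97M-V/def2-TZVP. Written as a shift, set against B3LYP-D3(BJ)/def2-SVP, M06-2X/6-311+G(d,p)//B3LYP-D3(BJ)/def2-SVP raises the barrier, counted from the separated molecules, by 3.9 kcal/mol; both barriers are in electronic energy in the gas phase. Likewise, set against B3LYP-D3(BJ)/def2-SVP, M06-2X/def2-TZVP//B3LYP-D3(BJ)/def2-SVP raises the barrier, counted from the separated molecules, by 6.4 kcal/mol; both barriers are in electronic energy in the gas phase.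

What remains is where the step leads. The path ends with a -33.0 kcal/mol reaction energy between the minima at the two ends of the path, in electronic energy at ωB97M-V/def2-TZVP//B3LYP-D3(BJ)/def2-SVP in the gas phase. The geometry's own level gives a -28.9 kcal/mol reaction energy between the minima at the two ends of the path, in electronic energy at B3LYP-D3(BJ)/def2-SVP in the gas phase. The step also has a -35.9 kcal/mol reaction energy between the separate, relaxed molecules of the two sides, in electronic energy at ωB97M-V/def2-TZVP//B3LYP-D3(BJ)/def2-SVP in the gas phase. The blind forecast of -24.0 kcal/mol for the reaction energy in electronic energy between the separate, relaxed molecules of the two sides at ωB97M-V/def2-TZVP//B3LYP-D3(BJ)/def2-SVP in the gas phase was 11.9 kcal/mol too high.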